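`C[C:5](=[O:6])[SiH2:9]C1CCC1`

I have to make Si9-O6 and break Si9-C5 in this reaction: `C[C:5](=[O:6])[SiH2:9]C1CCC1>>C[C:5][O:6][SiH2:9]C1CCC1`. I read the left side. C5 has three neighbours: the methyl carbon, O6 through a double bond, and Si9. O6 has one neighbour, C5. Si9 has four neighbours: two hydrogens, a carbon of the four-membered ring, and C5. Now the right side. C5 has two neighbours: the methyl carbon and O6. O6 has two neighbours as well, C5 and Si9. Si9 still has four neighbours, with O6 in the place of C5. C5-O6 drops to a single bond. The methyl group stays on C5. The hydrogens and the ring stay on Si9.

As drawn, from left to right, this step is a 1,2-shift of silicon from carbon to oxygen in an acylsilane.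

That settles the bookkeeping. Three atoms carry the change: C5, O6 and Si9. I will track Si9 against its two partners, O6 and C5. Now I need the terms for the numbers. Energies are given in electronic energy at B3LYP-D3(BJ)/def2-SVP in the gas phase, unless something else is named, and a barrier is counted from the minimum at the reactant end of the path. The bond orders are of Wiberg's kind, in the IAO basis.

I take the path from the reactant end, with C5, O6 and Si9 in view. Where does the transition state lie? The transition state comes at 47% of the stretch of the path in which the bonds change. I read Si9 at that spot, through its distances to O6 and C5. At 47% of the stretch of the path in which the bonds change the electronic energy at B3LYP-D3(BJ)/def2-SVP in the gas phase is 36.5 kcal/mol above the minimum at the reactant end of the path, with Si9-O6 at 1.84 Å (bond order 0.45), Si9-C5 at 2.07 Å (0.46).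

How high is that climb from the reactant end? The calculation gives a barrier of 36.5 kcal/mol in electronic energy above the minimum at the reactant end of the path at B3LYP-D3(BJ)/def2-SVP in the gas phase. Beside it stands a barrier of 29.3 kcal/mol in electronic energy above the minimum at the reactant end of the path at ωB97M-V/def2-TZVP//B3LYP-D3(BJ)/def2-SVP in the gas phase.

How much of the change in bond order is made at the transition state? The two forming and breaking bonds have made 57% of their change in bond order at the transition state, on average: by that measure (under 40% early, over 60% late) it is central; where it lies on the way, in per cent of the stretch, is another measure. I write that down and move on. The path has a single stage.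

I carry on along the path and stay with Si9, O6 and C5. At 99% of the stretch of the path in which the bonds change the electronic energy at B3LYP-D3(BJ)/def2-SVP in the gas phase is 33.5 kcal/mol above the minimum at the reactant end of the path, with Si9-O6 at 1.75 Å (bond order 0.64), Si9-C5 at 2.45 Å (0.11). For the whole step I get a reaction energy in electronic energy between the minima at the two ends of the path at B3LYP-D3(BJ)/def2-SVP in the gas phase that comes to 33.0 kcal/mol.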